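How high is the barrier between this aryl radical and its new ring? I write the step down. `O=C(c1cnccc1Cl)N(C[CH:9]=[CH2:1])c1c(F)ccc(-c2nc3ccccc3s2)[c:8]1>>O=C(c1cnccc1Cl)N1C[C@@H:9]([CH2:1])[c:8]2c(-c3nc4ccccc4s3)ccc(F)c21`

What happens here is a closure of a five-membered ring by an aryl radical on an allyl group.

I read the left side. C8 is the radical carbon of the benzene ring, and it carries no hydrogen. One neighbour of C8 bears the amide nitrogen. The other neighbour bears the benzothiazolyl group. The fluorine sits on the ring carbon at the far side of the carbon with the nitrogen. The nitrogen also holds the chloropyridine carbonyl group and the allyl chain, whose alkene is C9 and C1.

Now the bonds. C9-C8 forms. Nothing breaks as drawn. C1-C9 becomes single. On the right side, the unpaired electron stands on C1, the methylene carbon outside the new ring.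

I have two questions for the transition state. How long is the forming bond? How much has C1-C9 stretched?

The calculation yields C9-C8 at 2.32 Å in the transition state, with a C1-C9 separation of 1.34 Å at the saddle. I set the alkene beside them, with C1-C9 of length 1.32 Å at the path's reactant end. The single bonds on the right of the drawing come out with C9-C8 measuring 1.53 Å at the path's end and C1-C9 at 1.48 Å at the path's product end.

Now the energy, and I fix my terms: the zero is the minimum at the start of the path, in gas-phase electronic energy. Behind both energies and geometries stands OrbMol v2, a neural network potential.

Back to my opening question. I find a barrier of 1.5 kcal/mol. One initial conformer underlies the barrier.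

Where does the step finish in energy? I note a -34.3 kcal/mol reaction energy from one end of the path to the other. The potential stands in for ωB97M-V with def2-TZVPD.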